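`CC(=O)/[CH:4]=[N+:9](/C)[O-:2].C1[CH:7]=[CH:3]1>>CC(=O)[C@@H:4]1[N:9](C)[O:2][C@@H:3]2C[C@H:7]12`

`C/[N+:9]([O-:2])=[CH:4]/C1CC1.C1[CH:7]=[CH:3]1>>C[N:9]1[O:2][C@H:3]2C[C@H:7]2[C@H:4]1C1CC1`

The two reactions drawn here belong to one class: read from left to right, each is a 1,3-dipolar cycloaddition of a nitrone to an alkene.

The single change between the two structures is the group on C4: the acetyl member carries an acetyl group there, and the cyclopropyl member carries a cyclopropyl ring, joined through one of its three carbons. Nothing else differs. In each member the nitrone has the atom chain C4, N9, O2. C4 is double-bonded to N9, which bears a methyl group and a formal positive charge, and O2 is bonded to N9 and bears a formal negative charge. The partner in each member is cyclopropene, a three-membered carbon ring with the double bond C7-C3 and a methylene group bonded to both C7 and C3. In each reaction two bonds form, C4-C7 and O2-C3. C4-N9 drops to a single bond, C7-C3 drops to a single bond, and no bond breaks as drawn. The changed group therefore stands directly on a reacting atom, one that gains a bond. Each product holds a new five-membered ring of C4, N9, O2, C3 and C7, fused at C7 and C3 to the three-membered ring. N9 keeps its methyl group, and C4 keeps its acetyl or cyclopropyl group.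

At 1.0 kcal/mol or less a gap counts as too close to call; all barriers here come from one level, B3LYP-D3(BJ)/def2-SVP, in the gas phase; a barrier means, for both members, the height above the separated molecules; no structure is optimised anew for the other kind of energy: geometries and harmonic frequencies are those of B3LYP-D3(BJ)/def2-SVP; the zero-point-corrected energy is the electronic energy plus the zero-point energy of the harmonic vibrations. The members are compared by their exo transition states, and the endo ones are left out.

In electronic energy one finds a barrier of 4.6 kcal/mol for the acetyl member and of 3.4 kcal/mol for the cyclopropyl member: the cyclopropyl member has the lower barrier, by 1.2 kcal/mol.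

The barriers in the zero-point-corrected energy are 5.6 kcal/mol for the acetyl member and 4.8 kcal/mol for the cyclopropyl member; the gap, 0.8 kcal/mol, is too close to call.

From electronic energy to the zero-point-corrected energy the acetyl member's barrier moves by +1.0 kcal/mol and the cyclopropyl member's by +1.4 kcal/mol; the gap, the cyclopropyl member's barrier less the acetyl member's, goes from -1.2 kcal/mol to -0.8 kcal/mol: a move of 0.4 kcal/mol.

For the 211 pairs counted in this class, which 286 reactions make up, the sizes of the moves have these medians: 1.6 kcal/mol for a barrier, 0.2 kcal/mol for a gap; for eight of ten gaps the move is 0.5 kcal/mol or less; counted over the 136 pairs whose gap is called in electronic energy: the same order in the zero-point-corrected energy in 127, the other order in none, too close to call in 9; the count takes in this pair too.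

Should a further pair of this class come up, what the gap is in electronic energy serves as the estimate in the zero-point-corrected energy, and eight of ten stay within 0.5 kcal/mol of that; a single barrier is another matter: its median move, 1.6 kcal/mol, is at least twice the gap's, 0.2 kcal/mol; how true the harmonic treatment is lies outside these numbers.

Worked on this pair: a move of 0.4 kcal/mol, within the allowance of 0.5 kcal/mol; the pair's order, called in electronic energy, comes too close to call in the zero-point-corrected energy.

How often such an estimate holds was counted on some computed cases of the class; for further cases it may hold less often.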